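The bonds at stake in `COCc1cccc([C:8]2=[CH:7][C:6](=[O:2])[C:1](=[O:4])[O:10]2)c1>>COCc1cccc([C:8]([CH:7]=[C:6]=[O:2])=[O:10])c1.[C-:1]#[O+:4]` are O10-C1 and C1-C6: both break, and no bond forms between atoms that were apart on the left. As drawn, from left to right, this step is a loss of carbon monoxide from a furan-2,3-dione to an alpha-oxoketene.

The reactant `COCc1cccc([C:8]2=[CH:7][C:6](=[O:2])[C:1](=[O:4])[O:10]2)c1` is built around a five-membered ring of O10, C1, C6, C7 and C8. C1 bears O4 as a carbonyl group and is bonded to the ring oxygen O10 and to C6. C6 is a second carbonyl carbon, bearing O2, and the two carbonyl groups are neighbours in the ring. C7 carries one hydrogen and is joined to C8 by the ring's carbon-carbon double bond. C8 bears a benzene ring, which has a methoxymethyl group meta to C8.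

Two molecules stand on the product side. The first, `COCc1cccc([C:8]([CH:7]=[C:6]=[O:2])=[O:10])c1`, is an open chain with the benzene ring on C8. O10-C8 rises to a double bond, and C8 is a ketone carbon here. C7-C8 drops to a single bond. C6-C7 rises to a double bond, and C6, bonded to O2, is the ketene carbon. C7 links the ketone carbon C8 to the ketene carbon C6 and carries its hydrogen. The second molecule, `[C-:1]#[O+:4]`, is carbon monoxide, drawn with a triple bond between C1 and O4, a formal negative charge on C1 and a formal positive charge on O4.

The geometries come from B3LYP-D3(BJ)/def2-SVP and stay the same at both levels; a reaction energy is the difference between the separate, relaxed molecules of the two sides; the energies are electronic, in the gas phase. From B3LYP/def2-SVP to B3LYP-D3(BJ)/def2-SVP this step's reaction energy goes from 19.5 kcal/mol to 22.6 kcal/mol: the reaction energy shifts by +3.1 kcal/mol. In this class, with 350 steps counted, the shift has its median at +3.0 kcal/mol; +2.6 kcal/mol to +3.2 kcal/mol holds eight of ten; among those counted, this step lies inside that span. For a further step of this class, the class's rule gives its reaction energy at B3LYP-D3(BJ)/def2-SVP as the one at B3LYP/def2-SVP plus 3.0 kcal/mol, allowing 0.4 kcal/mol (how far the span above reaches from its median); the margin is on the shift between the two levels alone, not on how accurate either level is. For this step the rule yields 19.5 kcal/mol plus 3.0 kcal/mol, that is 22.5 kcal/mol, where B3LYP-D3(BJ)/def2-SVP gives 22.6 kcal/mol; the difference, 0.1 kcal/mol, is inside the margin. On the same geometries the more reliable ωB97M-V/def2-TZVP gives this step a reaction energy of +14.5 kcal/mol.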